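`C[Si](C)(C)[C@H:6]1[CH:9]=[CH:8][O:4]1>>C[Si](C)(C)/[CH:6]=[CH:9]/[CH:8]=[O:4]`

`c1ccc(C[C@@H:6]2[CH:9]=[CH:8][O:4]2)cc1>>c1ccc(C/[CH:6]=[CH:9]/[CH:8]=[O:4])cc1`

Taken from left to right as drawn, the one reaction is a four-electron ring opening of a 2H-oxete and so is the other.

The trimethylsilyl member and the benzyl member share one left-hand core: a four-membered ring of one oxygen and three carbons, with one carbon-carbon double bond. Within that ring O4 is bonded to C6 and to C8, and C8 is doubly bonded to C9. On the right-hand side of each reaction stands an open chain with the atom sequence C6, C9, C8, O4, ending in a carbon-oxygen double bond. The same bond changes apply to both members. O4-C6 breaks, and with it the ring is gone. O4-C8 rises to a double bond, C9-C6 rises to a double bond, and C8-C9 drops to a single bond. C6 is a stereocentre on the left-hand side and an alkene carbon on the right-hand side, where the new carbon-carbon double bond is drawn trans. The one group that is changed sits directly on C6, an atom whose bonds change, on both sides of each reaction. In the trimethylsilyl member it is bonded to C6 through silicon; in the benzyl member it is bonded to C6 through its methylene carbon, which carries the phenyl ring.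

The level B3LYP-D3(BJ)/def2-SVP and electronic energy are common to the four reaction energies; for both members the reaction energy is taken between the reactant and the product, each at its lowest located minimum, right-hand side less left-hand side; structures are not part of the comparison: reactants and products are the gas-phase ones in both media; a difference of 1.0 kcal/mol or less is too close to call; above that, the lower reaction energy is the more negative or less positive one. Taken in the gas phase, the reaction energy is -30.5 kcal/mol in the trimethylsilyl member's case and -28.5 kcal/mol in the benzyl member's, so that the trimethylsilyl member lies 2.0 kcal/mol lower. In a conductor-like polarizable continuum model of acetonitrile the trimethylsilyl member shows a reaction energy of -31.9 kcal/mol, the benzyl member one of -30.2 kcal/mol: a difference of 1.7 kcal/mol, and the trimethylsilyl member lies lower. The difference, the benzyl member's reaction energy less the trimethylsilyl member's, is itself a reaction energy: that of a formal exchange, the benzyl member's reaction run forwards and the trimethylsilyl member's run backwards. Putting the conductor-like model of acetonitrile in place of the gas phase shifts the trimethylsilyl member's reaction energy by -1.4 kcal/mol and the benzyl member's by -1.7 kcal/mol: the difference goes from +2.0 kcal/mol to +1.7 kcal/mol, a change of 0.3 kcal/mol. In this class, where 368 pairs of 264 reactions are counted, the median sizes are 1.0 kcal/mol for the shift of a reaction energy and 0.6 kcal/mol for the change of a difference; in eight pairs out of ten the change stays at 1.1 kcal/mol or less; for the 303 pairs that can be ranked in the gas phase, the ranking in the conductor-like model of acetonitrile is the same in 289, reversed in none and too close to call in 14; that count includes this pair. Looking ahead to the next pair of this class, carry the difference in the gas phase over unchanged; eight times out of ten the difference in the conductor-like model of acetonitrile lies within 1.1 kcal/mol of that; the ranking is kept in 289 of 303 ranked pairs; one reaction energy alone shifts by 1.0 kcal/mol in the median, more than the 0.6 kcal/mol of a difference but short of double; the counts compare one setting with the other and give no verdict on the continuum model. The rule, applied to this pair, misses by 0.3 kcal/mol, within the 1.1 kcal/mol allowed; in the gas phase as in the conductor-like model of acetonitrile, the lower reaction energy belongs to the trimethylsilyl member.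

How often such an estimate holds was counted on some computed cases of the class; for further cases it may hold less often.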